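Let us begin with what the board already tells us. We have drawn a four-membered ring, `O=[C:4]1[CH:3]=[C:1](c2ccccc2)[C@@H:8]1C(F)(F)F`: the carbonyl carbon C4, then C3, then C1 with its phenyl group, and the saturated carbon C8, which closes the ring back to C4. Its partner on the board is `O=[C:4]1[CH:3]=[C:1](c2ccccc2)[C@H:8]1C1CC1`. The two drawings differ in one place, the group on C8, which is trifluoromethyl in one member and cyclopropyl in the other. Everything else is shared, the phenyl group on C1 included.

Now the bonds. C4-C8 breaks and the ring opens to the product `O=[C:4]=[CH:3]/[C:1](=[CH:8]\C(F)(F)F)c1ccccc1`. C1-C8 rises to a double bond, C4-C3 rises to a double bond, and C3-C1 drops to a single bond. The varied group sits directly on a reacting atom. C8 is one end of the bond that breaks.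

The forecaster reasoned that the cyclopropyl group would act as a mild donor and could conjugate with the partial radical or cationic character developing at C8. It expected the trifluoromethyl group to withdraw density through the bonds, and it thought that this would destabilise any electron deficiency on C8. The forecaster thought the fluorine lone pairs would repel the ketene oxygen during the inward swing. The forecaster concluded that the cyclopropyl member should have the lower barrier, and it guessed a definite size for the gap.

Unless something else is named, an energy here is an electronic energy at ωB97M-V/def2-TZVP on geometries from B3LYP-D3(BJ)/def2-SVP in the gas phase, and a barrier is counted from the reactant at its lowest located minimum. The blind forecast that the cyclopropyl member would have the lower barrier does not hold: the barrier in electronic energy above the reactant at its lowest located minimum at ωB97M-V/def2-TZVP//B3LYP-D3(BJ)/def2-SVP in the gas phase for the trifluoromethyl member, 27.1 kcal/mol, is lower than that for the cyclopropyl member, 31.2 kcal/mol. On the separation between the members, the blind forecast of 3.0 kcal/mol for the gap by which the cyclopropyl member would lie below the other, both barriers taken in electronic energy above the reactant at its lowest located minimum at ωB97M-V/def2-TZVP//B3LYP-D3(BJ)/def2-SVP in the gas phase, came out 7.1 kcal/mol too large. Stated from one member to the other, the barrier in electronic energy above the reactant at its lowest located minimum at ωB97M-V/def2-TZVP//B3LYP-D3(BJ)/def2-SVP in the gas phase of the cyclopropyl member lies 4.1 kcal/mol above that of the trifluoromethyl member. With the method that supplied the geometries, the barrier in electronic energy above the reactant at its lowest located minimum at B3LYP-D3(BJ)/def2-SVP in the gas phase for the trifluoromethyl member, 25.3 kcal/mol, is lower than that for the cyclopropyl member, 28.2 kcal/mol.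

Let us go to the two transition states. The bond to ask about is C4-C8, with the varied group on its C8 end. Bond orders are Wiberg bond orders in the IAO basis, at B3LYP-D3(BJ)/def2-SVP. Reading across the pair, the share of its change in bond order that C4-C8 has made at the transition state of the trifluoromethyl member, 65%, is larger than that at the transition state of the cyclopropyl member, 58%. We can place each saddle point on the path: the transition state of the trifluoromethyl member is late, and the transition state of the cyclopropyl member is central. In the optimised structures, C4-C8 at the transition state of the trifluoromethyl member, 2.21 Å, is longer than that bond at the transition state of the cyclopropyl member, 2.11 Å. Where the step ends, the reaction energy in electronic energy between the separate, relaxed molecules of the two sides at ωB97M-V/def2-TZVP//B3LYP-D3(BJ)/def2-SVP in the gas phase for the trifluoromethyl member, 1.0 kcal/mol, and that for the cyclopropyl member, 1.3 kcal/mol, are about the same.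

And the C4-C8 distance at the transition state, how does it sit with the barrier in this pair?

In this pair the lower barrier in electronic energy above the reactant at its lowest located minimum at ωB97M-V/def2-TZVP//B3LYP-D3(BJ)/def2-SVP in the gas phase goes with the longer C4-C8 distance at the transition state.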